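At the reactant end of the path, before any bond has started to change, the two molecules still have every bond as drawn on the left of the reaction. The step is `CC(=O)[N-:8][N+:3](C)=[CH2:2].O=C[CH:5]=[CH2:9]>>CC(=O)[N:8]1[N:3](C)[CH2:2][C@H:5](C=O)[CH2:9]1`. The step drawn here, read from left to right, is a 1,3-dipolar cycloaddition of an azomethine imine to an alkene.

The azomethine imine, `CC(=O)[N-:8][N+:3](C)=[CH2:2]`, offers a chain of three atoms: C2, N3 and N8. C2 is a methylene end, which bears two hydrogens and is joined to N3 by a double bond. N3 carries the formal positive charge and a methyl group, and a single bond links it to N8. N8 carries the formal negative charge and an acetyl group, whose carbonyl carbon is bonded directly to N8. The alkene, `O=C[CH:5]=[CH2:9]`, is acrolein, and its double bond joins C5 and C9. C5 bears one hydrogen and the formyl group. C9 is a second methylene end, and the formyl group stands on its neighbour.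

Two bonds form in this step. C2-C5 forms between the methylene end of the azomethine imine and the carbon that bears the formyl group. N8-C9 forms between the acetyl-bearing nitrogen and the methylene end of the alkene. C2-N3 drops to a single bond, and C5-C9 drops to a single bond. The nitrogen-nitrogen bond is drawn single on both sides of the reaction, and the acetyl, methyl and formyl groups stay on the atoms that carry them in the reactants. The product, `CC(=O)[N:8]1[N:3](C)[CH2:2][C@H:5](C=O)[CH2:9]1`, is drawn with no formal charge on any atom. A five-membered ring closes in it, running through N8, N3, C2, C5 and C9. In that ring N8 bears the acetyl group, N3 the methyl group and C5 the formyl group, while C2 and C9 are methylene carbons. C5 is the one ring carbon drawn with a defined configuration. The saddle point on the path between these two ends has the endo shape, with the formyl group turned s-cis to the C5-C9 double bond.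

How far a bond has come means the share that it has made of its change in Wiberg bond order between the path's two ends; energies are electronic, at B3LYP-D3(BJ)/def2-SVP, in the gas phase, counted from the complex of the two partners. 2.1 kcal/mol up to the saddle point, -36.5 kcal/mol from end to end of the path. The saddle point has C2-C5 at 2.53 Å (bond order 0.20) and N8-C9 at 2.06 Å (bond order 0.39). At the saddle point the two forming bonds have come 26% of their way on the mean; its class, 120 steps computed alike, has a median of 31%, with eight of ten from 27% to 34%: this step lies at the lower edge of that span. Up to a reaction energy of -37.5 kcal/mol, their median, these steps make up the more downhill half, with saddle points at a median of 31%; the other half at 32%: in this class the two halves do not part clearly; this step is of the less downhill half. Three classes computed alike, in the order of their median reaction energies, each with that median and with the median of how far the bonds have come at its saddle points: this step's own class, 120 steps: -37.5 kcal/mol, 31%; 94 steps of the kind a six-electron ring closure of a dienylketene to a cyclohexa-2,4-dienone: -28.2 kcal/mol, 28%; 409 steps of the kind a retro-hetero-Diels-Alder loss of carbon dioxide from a 3,6-dihydro-2-pyranone to a diene: -0.4 kcal/mol, 53%.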